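`CS[CH:2]=[C:6]=O.CS[CH:9]=[C:7]=O`

What sits on the reacting atoms before anything moves? A methylthio group is bonded to C2 and another to C9. Each of these two carbons also holds one hydrogen and a double bond to its neighbour, C6 or C7, and that neighbour carries a doubly bonded oxygen. The reaction as drawn is `CS[CH:2]=[C:6]=O.CS[CH:9]=[C:7]=O>>CS[C@H:2]1[C:6](=O)[C@H:9](SC)[C:7]1=O`. As drawn, from left to right, this step is a [2+2] cycloaddition of two ketenes to a cyclobutane-1,3-dione. The bonds C2-C7 and C6-C9 form, and C2-C6 and C9-C7 drop to single bonds. The ring of the product has four atoms, all of them carbon.

What should the barrier be? The forecaster reasoned that sulfur would make C2 and C9 better nucleophiles (probably a mistake, since a π donor pushes electron density to the far carbon of a double bond rather than to the carbon that bears it), and it thought the same groups would also stabilise the ketenes and damp their reactivity. On balance the forecaster expected a barrier somewhat above that of a bare ketene pair. For the reaction energy, the forecaster reasoned that strong product ketones would outweigh the ketene carbonyls, which it mistook for weak (a ketene's C=O bond is in fact shorter and stiffer than a ketone's), but it also thought the new ring and the lost conjugation of sulfur would eat into that gain. It expected the step to run downhill.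

What yardstick applies? The level is ωB97M-V/def2-TZVP//B3LYP-D3(BJ)/def2-SVP in the gas phase and the energies are given in electronic energy, unless something else is named; a barrier is counted from the separated molecules. How high is the saddle point on that yardstick? The calculation places it at a 19.4 kcal/mol barrier in electronic energy above the separated molecules at ωB97M-V/def2-TZVP//B3LYP-D3(BJ)/def2-SVP in the gas phase. The blind forecast of 28.0 kcal/mol for the barrier in electronic energy above the separated molecules at ωB97M-V/def2-TZVP//B3LYP-D3(BJ)/def2-SVP in the gas phase came out 8.6 kcal/mol too high.

Bare electronic energy leaves out vibrations. With them in the count stands a 20.6 kcal/mol barrier in electronic energy with zero-point energy above the separated molecules at ωB97M-V/def2-TZVP//B3LYP-D3(BJ)/def2-SVP in the gas phase. The enthalpy of activation is the heat taken up at constant pressure in going from the reactants to the saddle point. For that quantity the calculation reports a 20.1 kcal/mol barrier in enthalpy above the separated molecules at ωB97M-V/def2-TZVP//B3LYP-D3(BJ)/def2-SVP in the gas phase. What does a free energy say? The harmonic treatment yields a 33.5 kcal/mol barrier in free energy (harmonic, 1 atm) above the separated molecules at ωB97M-V/def2-TZVP//B3LYP-D3(BJ)/def2-SVP in the gas phase. The low modes need asking about, and their treatment after Grimme brings a 34.2 kcal/mol barrier in free energy (low modes after Grimme, 1 atm) above the separated molecules at ωB97M-V/def2-TZVP//B3LYP-D3(BJ)/def2-SVP in the gas phase. The standard state remains. On the molar standard state the harmonic figure is a 31.6 kcal/mol barrier in free energy (harmonic, 1 M) above the separated molecules at ωB97M-V/def2-TZVP//B3LYP-D3(BJ)/def2-SVP in the gas phase. The figure with treated low modes is a 32.3 kcal/mol barrier in free energy (low modes after Grimme, 1 M) above the separated molecules at ωB97M-V/def2-TZVP//B3LYP-D3(BJ)/def2-SVP in the gas phase.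

Whose zero is this, though? The same saddle point also stands at a 22.4 kcal/mol barrier in electronic energy above the complex of the two partners at ωB97M-V/def2-TZVP//B3LYP-D3(BJ)/def2-SVP in the gas phase. The free energy with treated low modes on the molar standard state stands at a 24.8 kcal/mol barrier in free energy (low modes after Grimme, 1 M) above the complex of the two partners at ωB97M-V/def2-TZVP//B3LYP-D3(BJ)/def2-SVP in the gas phase. Counted from the complex of the two partners the barrier in electronic energy at B3LYP-D3(BJ)/def2-SVP in the gas phase is 5.0 kcal/mol higher than counted from the separated molecules. Keep basis-set superposition in mind: with a double-zeta basis, partners that sit close use each other's basis functions, so the complex and the saddle point both come out a few kcal/mol too low relative to the separated molecules.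

Where does the step lead? The path ends with a reaction energy of -20.8 kcal/mol in electronic energy between the minima at the two ends of the path at ωB97M-V/def2-TZVP//B3LYP-D3(BJ)/def2-SVP in the gas phase. The same path carries a reaction energy of -19.7 kcal/mol in electronic energy between the minima at the two ends of the path at B3LYP-D3(BJ)/def2-SVP in the gas phase. The calculation finds a reaction energy of -23.8 kcal/mol in electronic energy between the separate, relaxed molecules of the two sides at ωB97M-V/def2-TZVP//B3LYP-D3(BJ)/def2-SVP in the gas phase. The blind forecast of -21.0 kcal/mol for the reaction energy in electronic energy between the separate, relaxed molecules of the two sides at ωB97M-V/def2-TZVP//B3LYP-D3(BJ)/def2-SVP in the gas phase came out 2.8 kcal/mol too high.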